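Student: Here is my reaction, `Fc1cc2[c:5]([C:6](=[O:7])[O-:3])[n:4][o:8][c:2]2cc1F>>[O:7]=[C:6]=[O:3].Fc1cc([C:5]#[N:4])[c:2]([O-:8])cc1F`. Which bonds change on the way, where is the transition state, and how high is the barrier?

Tutor: Let us take it slowly and begin with the bonds. Two bonds have to break, C6-C5 and N4-O8, and no new bond joins atoms that were apart. Now read the left side of the drawing. A five-membered ring holding one nitrogen and one oxygen is fused to a benzene ring, and that benzene ring has two fluorine atoms on neighbouring carbons. Going round the ring with the nitrogen, C5 is bonded to N4, N4 to O8, and O8 to C2. C5 also carries the carboxylate group, with C6 as its carbon and O7 and O3 as its oxygens, and the formal negative charge stands on O3.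

Now the right side. C6 with O7 and O3 is carbon dioxide, so O3-C6 rises to a double bond. The other product keeps the benzene ring with its two fluorine atoms. C5 and N4 are now the cyano group on that ring, and O8 stays on C2, where it carries the formal negative charge.

The step drawn here, read from left to right, is a Kemp decarboxylation, in which a 1,2-benzisoxazole-3-carboxylate loses carbon dioxide as the N-O bond breaks, drawn as one step.

To follow this along the path, we need the terms of the calculation. Here the level is B3LYP-D3(BJ)/ma-def2-SVP (with p functions on hydrogen) in a conductor-like polarizable continuum model of acetonitrile, energies are told in electronic energy and a barrier is measured from the minimum at the reactant end of the path, save where something else is named; the geometries were optimised in that medium too. Charges are IAO charges and bond orders are Wiberg bond orders in the IAO basis. Along the path the bonds change in one stage.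

Keep your eye on C6-C5 and N4-O8 as we walk from the reactant end. Once 25% of the stretch of the path in which the bonds change lies behind, the electronic energy at B3LYP-D3(BJ)/ma-def2-SVP (with p functions on hydrogen) in a conductor-like polarizable continuum model of acetonitrile has come to 12.9 kcal/mol above the minimum at the reactant end of the path; C6-C5 measures 1.62 Å (bond order 0.78), N4-O8 measures 1.75 Å (0.76).

Where does the transition state lie? 54% of the stretch of the path in which the bonds change lies before the transition state.

How far have the bond changes come there? Judged by how far the bond changes have come at the transition state, 55% on average (under 40% early, over 60% late), the transition state is central; the per cent of the stretch says where it lies on the way, which is another measure.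

Now look at C6-C5 and N4-O8 at that transition state: once 54% of the stretch of the path in which the bonds change lies behind, the electronic energy at B3LYP-D3(BJ)/ma-def2-SVP (with p functions on hydrogen) in a conductor-like polarizable continuum model of acetonitrile has come to 20.0 kcal/mol above the minimum at the reactant end of the path; C6-C5 measures 1.80 Å (bond order 0.51), N4-O8 measures 2.09 Å (0.37). At 54% of that stretch the path is not yet at its end: the energy there lies 45.0 kcal/mol above the minimum at the product end of the path. The step comes with a reaction energy that comes to -25.0 kcal/mol between the minima at the two ends of the path, in electronic energy at B3LYP-D3(BJ)/ma-def2-SVP (with p functions on hydrogen) in a conductor-like polarizable continuum model of acetonitrile.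

How high is the barrier of this step? The calculation gives a 20.0 kcal/mol barrier above the minimum at the reactant end of the path, in electronic energy at B3LYP-D3(BJ)/ma-def2-SVP (with p functions on hydrogen) in a conductor-like polarizable continuum model of acetonitrile. Beside it stands a 27.8 kcal/mol barrier above the minimum at the reactant end of the path, in electronic energy at ωB97M-V/def2-TZVP//B3LYP-D3(BJ)/ma-def2-SVP (with p functions on hydrogen) in a conductor-like polarizable continuum model of acetonitrile.

One thing is still open from the two broken bonds. Do C6-C5 and N4-O8 change together, or one after the other? Along the path N4-O8 changes before C6-C5. N4-O8 is half changed at 43% of the stretch of the path in which the bonds change, and C6-C5 is half changed at 58% of that stretch. At the transition state, N4-O8 is further along than C6-C5.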